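The question is what happens when the acetylated three-nitrogen chain `C/[N:9]=[N+:6](\C)[N-:3]C(C)=O` meets the alkyne `C[C:8]#[C:2]CC`, and how high the barrier of that step is.

Start with the groups. The chain runs N3, N6, N9. N3 carries the acetyl group and a formal negative charge. N6, in the middle, carries a methyl group and a formal positive charge. N9, at the other end, carries a methyl group and is joined to N6 by a double bond. In the alkyne, a triple bond joins C2 and C8; C2 bears an ethyl group and C8 bears a methyl group, and neither carbon has a hydrogen on it.

The reaction as drawn is `CC(=O)[N-:3]/[N+:6](C)=[N:9]/C.CC[C:2]#[C:8]C>>CC[C:2]1=[C:8](C)[N:9](C)[N:6](C)[N:3]1C(C)=O`.

Now read the two sides against each other. N3 and N9 are the two ends of the chain, C2 and C8 are the two ends of the triple bond, and the product joins end to end. N3-C2 forms, so the nitrogen with the acetyl group comes to stand next to the carbon with the ethyl group. N9-C8 forms as well, so the other ring junction links a methyl-bearing nitrogen to a methyl-bearing carbon. N9-N6 drops to a single bond, and C8-C2 goes from a triple bond to a double bond. The product `CCC1=C(C)N(C)N(C)N1C(C)=O` is a ring of five atoms, three nitrogens in a row and two carbons. Each nitrogen in it has three single bonds and no formal charge, and each keeps the group it started with.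

The height of the barrier comes from the calculation.

Each number in a solvent rests on single points at the gas-phase geometries, in electronic energy at B3LYP-D3(BJ)/def2-SVP, and is set against the gas phase; the barrier is counted from the complex of the two partners; up to 0.5 kcal/mol counts as about the same.

At the saddle point the reacting atoms N3, N6, N9, C8 and C2 form a ring of five atoms.

For this addition the calculation finds a barrier of 15.1 kcal/mol in the gas phase.

With the conductor-like model, acetonitrile raises the barrier by 2.0 kcal/mol; toluene raises it by 1.1 kcal/mol.

With SMD, acetonitrile raises the barrier by 2.3 kcal/mol; toluene raises it by 1.0 kcal/mol.

The conductor-like model and SMD lie within 0.5 kcal/mol of each other in the barrier, for each solvent.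

Charges are IAO charges.

The labelled atoms are N3, N6 and N9 of the nitrogen chain and C2 and C8 of the triple bond: N9-C8 and N3-C2 form, N9-N6 drops to a single bond, and C8-C2 drops to a double bond.

Signs aside, the labelled atoms bear 0.28 e less charge at the transition state than at the reactant end of the path.

In every 100 steps computed alike whose labelled atoms bear over 0.10 e less charge, signs aside, at the transition state, acetonitrile in the conductor-like model lowers the barrier in 31, raises it in 34 and leaves it about the same in 35: this step belongs to the 34 with the higher barrier; in SMD acetonitrile raises this step's barrier.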